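`C/[N:3]=[C:5](\c1cccc([N+](=O)[O-])c1)[N:4]=[N+:8]=[N-:1]>>C[n:3]1[c:5](-c2cccc([N+](=O)[O-])c2)[n:4][n:8][n:1]1`

`C/[N:3]=[C:5](\C(F)F)[N:4]=[N+:8]=[N-:1]>>C[n:3]1[c:5](C(F)F)[n:4][n:8][n:1]1`

The two reactions shown share their class: either one, taken from left to right as drawn, is an azide-tetrazole ring closure.

The 3-nitrophenyl member and the difluoromethyl member differ in one group, a 3-nitrophenyl group in the one and a difluoromethyl group in the other. On the left-hand side of each reaction stands an open chain: a methyl group on N3, N3 joined to C5 by a double bond, and C5 joined by a single bond to N4, where the azide chain N4, N8, N1 begins, drawn with a positive formal charge on N8 and a negative one on N1. On the right-hand side of each reaction stands a five-membered ring of one carbon and four nitrogen atoms. Its atoms, in ring order, are N3, C5, N4, N8 and N1, and the formal charges on N8 and N1 are gone. The right-hand side has one bond that the left-hand side has not: N3-N1, which closes the ring. No link between two atoms of the left-hand side is gone. In a drawing of the ring with localised double bonds, C5-N4 rises to a double bond, and N3-C5 and N4-N8 each drop to a single bond. In the 3-nitrophenyl member, a benzene ring is attached to C5 through one ring carbon, and the nitro group stands meta to that carbon. In the difluoromethyl member, a carbon bearing two fluorine atoms and one hydrogen is attached to C5. On both sides of each reaction, the changed group sits on C5, an atom whose bonds change and a neighbour of N3, one end of the new bond.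

Reactants and products keep the structures optimised at B3LYP-D3(BJ)/def2-SVP, at whichever level their energy is computed; what is compared throughout is the electronic reaction energy in the gas phase; for both members the reaction energy is taken between the reactant and the product, each at its lowest located minimum, right-hand side less left-hand side; lower means further towards the negative; at 1.0 kcal/mol or less apart, two reaction energies are too close to call.

The 3-nitrophenyl member's reaction energy at B3LYP/def2-SVP amounts to -17.8 kcal/mol, the difluoromethyl member's to -16.6 kcal/mol; the difference comes to 1.2 kcal/mol, and the lower value belongs to the 3-nitrophenyl member.

At B3LYP-D3(BJ)/def2-SVP the 3-nitrophenyl member shows a reaction energy of -18.1 kcal/mol, the difluoromethyl member one of -17.1 kcal/mol; neither is named as the lower, since 1.0 kcal/mol is too close to call.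

The difference, the difluoromethyl member's reaction energy less the 3-nitrophenyl member's, is what a formal exchange would cost or give: the difluoromethyl member's reaction forwards together with the 3-nitrophenyl member's backwards.

Putting B3LYP-D3(BJ)/def2-SVP in place of B3LYP/def2-SVP shifts the 3-nitrophenyl member's reaction energy by -0.3 kcal/mol and the difluoromethyl member's by -0.5 kcal/mol; that takes the difference from +1.2 kcal/mol to +1.0 kcal/mol: a change of 0.2 kcal/mol.

From 391 reactions of this class 447 pairs were formed and counted: by size, reaction energies shift by 0.7 kcal/mol in the median and differences change by 0.1 kcal/mol; eight in ten differences change by no more than 0.1 kcal/mol; a lower member can be named at B3LYP/def2-SVP in 166 pairs: at B3LYP-D3(BJ)/def2-SVP the same member is lower in 159, the other in none, and the call is too close in 7; this pair was itself counted for the class.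

Given a further pair from this class, no correction is applied: the difference at B3LYP/def2-SVP is taken over at B3LYP-D3(BJ)/def2-SVP, and eight times out of ten that misses by 0.1 kcal/mol or less; the ranking is kept in 159 of 166 ranked pairs; a difference changes by 0.1 kcal/mol in the median, a reaction energy on its own shifts by 0.7 kcal/mol: at least twice as much; the counts compare one setting with the other and give no verdict on either level.

This pair: a change of 0.2 kcal/mol in the difference, outside the 0.1 kcal/mol that covers eight pairs in ten; at B3LYP/def2-SVP the lower reaction energy belongs to the 3-nitrophenyl member; at B3LYP-D3(BJ)/def2-SVP the call is too close.

How often such an estimate holds was counted on some computed cases of the class; for further cases it may hold less often.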